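Question: for the addition of `C=CC[N+](=C)[O-]` to `C#CC(=O)OCC`, follow the path from reactants to product and say where the transition state lies, how high it is, and in what order the two new bonds close.

Answer. At the reactant end there are two separate molecules. In `C=CC[N+:9](=[CH2:5])[O-:7]` the nitrogen N9 carries a formal positive charge, a double bond to the methylene carbon C5, a single bond to the negatively charged oxygen O7, and an allyl group that takes no part. In `CCOC(=O)[C:1]#[CH:2]` the triple bond joins C1, which bears the ethyl ester group, to the terminal carbon C2, which bears a hydrogen. The product `C=CC[N:9]1[CH2:5][CH:2]=[C:1](C(=O)OCC)[O:7]1` is a ring of five atoms, made up of N9, C5, C2, C1 and O7.

Comparing the drawings gives the list of changes. C5-C2 forms and O7-C1 forms. C5-N9 drops to a single bond, and the triple bond C2-C1 is left as the double bond of the ring. The formal charges on N9 and O7 are gone in the product. The ester group stays on C1, next to the ring oxygen.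

Three things remain open. Where on the path is the top? How high is it? Do the carbon-carbon bond and the carbon-oxygen bond close at an equal pace?

Two conventions come before any number. For the bonds, by bond order is meant the Wiberg bond order in the IAO basis, by charge the IAO charge. For the energies, unless something else is named, an energy here is an electronic energy at B3LYP-D3(BJ)/def2-SVP in the gas phase, and a barrier is counted from the complex of the two partners.

Start on the way up and look at the two gaps that must close, the one from the methylene carbon to the terminal alkyne carbon and the one from the oxygen to the ester-bearing carbon. In the calculation, at 25% of the stretch of the path in which the bonds change the electronic energy at B3LYP-D3(BJ)/def2-SVP in the gas phase is 10.9 kcal/mol above the complex of the two partners, with C5-C2 at 2.24 Å (bond order 0.25), O7-C1 at 2.38 Å (0.14).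

Now the top itself. As to its place, the transition state comes at 36% of the stretch of the path in which the bonds change. By that measure, judged by how far the bond changes have come, the transition state is early. Its computed height is a 12.2 kcal/mol barrier in electronic energy above the complex of the two partners at B3LYP-D3(BJ)/def2-SVP in the gas phase. A single-point energy on the same geometry yields a 15.1 kcal/mol barrier in electronic energy above the complex of the two partners at ωB97M-V/def2-TZVP//B3LYP-D3(BJ)/def2-SVP in the gas phase.

Past the top the thing to watch is how the ring finishes: the same two contacts, and the energy relative to the starting complex. Near the product end, at 99% of the stretch of the path in which the bonds change the electronic energy at B3LYP-D3(BJ)/def2-SVP in the gas phase is 31.1 kcal/mol below the complex of the two partners, with C5-C2 at 1.53 Å (bond order 0.99), O7-C1 at 1.43 Å (0.97).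

Does an intermediate interrupt the journey? The computed profile shows that the path runs in one stage.

What remains is the pace of the two closures within that profile. The markers to compare are the positions at which each new bond reaches the midpoint of its change. For the carbon-carbon bond, C5-C2 is half changed at 41% of the stretch of the path in which the bonds change. For the carbon-oxygen bond, O7-C1 is half changed at 65% of that stretch. On the sequence the verdict of the calculation is that along the path O7-C1 lags behind C5-C2.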